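`[CH3:1][OH:5].FC(F)(F)[C:7](c1ccccc1Cl)=[O:9]>>[CH2:1]=[O:5].FC(F)(F)[C@H:7](c1ccccc1Cl)[OH:9]`

`[CH3:1][OH:5].FC(F)(F)[C:7](C1OCCO1)=[O:9]>>[CH2:1]=[O:5].FC(F)(F)[C@H:7](C1OCCO1)[OH:9]`

The two reactions shown share their class: either one, taken from left to right as drawn, is an uncatalysed transfer of two hydrogens from an alcohol to a carbonyl group.

One group is swapped between the two reactions, the one on C7: the 2-chlorophenyl member has a benzene ring there, with chlorine on the ring carbon next to the one joined to C7, and the 1,3-dioxolan-2-yl member has a five-membered ring of two oxygens and three carbons, joined to C7 through the carbon that lies between the two oxygens.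

The left-hand side of each reaction holds two molecules: methanol, with C1, O5, H5 and H1, and a ketone, whose carbonyl carbon C7 carries a trifluoromethyl group, the swapped group and O9. The right-hand side also holds two molecules: formaldehyde, made up of C1 and O5 with two hydrogens on C1, and a secondary alcohol, in which C7 carries the former H1 and the hydroxyl oxygen O9.

In both members, the right-hand side has two bonds that the left-hand side lacks, H1-C7 and H5-O9, and two bonds are gone, H1-C1 and O5-H5. C1-O5 rises to a double bond and C7-O9 drops to a single bond.

On both sides the swapped group stands directly on C7, an atom whose bonds change. Its ring atom joined to C7 is therefore next to that reacting centre.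

The same structures, those optimised at B3LYP-D3(BJ)/def2-SVP, are used at both levels; lower means more negative or less positive, and a lower member is named only where the two differ by more than 1.0 kcal/mol; either member's reaction energy is a difference between the separate, relaxed molecules of the two sides: right-hand side less left-hand side; what is compared throughout is the electronic reaction energy in the gas phase.

At B3LYP-D3(BJ)/def2-SVP, -3.6 kcal/mol is computed as the reaction energy of the 2-chlorophenyl member, -7.0 kcal/mol as that of the 1,3-dioxolan-2-yl member: a difference of 3.4 kcal/mol, and the 1,3-dioxolan-2-yl member lies lower.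

The reaction energies at B3LYP-D3(BJ)/def2-TZVP are -1.9 kcal/mol (the 2-chlorophenyl member) and -4.8 kcal/mol (the 1,3-dioxolan-2-yl member); the two differ by 2.9 kcal/mol, with the 1,3-dioxolan-2-yl member the lower.

The difference, the 1,3-dioxolan-2-yl member's reaction energy less the 2-chlorophenyl member's, is itself a reaction energy: that of a formal exchange, the 1,3-dioxolan-2-yl member's reaction run forwards and the 2-chlorophenyl member's run backwards.

On going from B3LYP-D3(BJ)/def2-SVP to B3LYP-D3(BJ)/def2-TZVP the reaction energy of the 2-chlorophenyl member shifts by +1.7 kcal/mol, the one of the 1,3-dioxolan-2-yl member by +2.2 kcal/mol; the difference between the two changes by 0.5 kcal/mol, from -3.4 kcal/mol to -2.9 kcal/mol.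

From 225 reactions of this class 249 pairs were formed and counted: a reaction energy shifts by 1.0 kcal/mol in the median, a difference by 0.4 kcal/mol (sizes only); eight in ten differences change by 0.8 kcal/mol at most; of 157 pairs with a lower member at B3LYP-D3(BJ)/def2-SVP, that member is still the lower at B3LYP-D3(BJ)/def2-TZVP in 146, the other one in none, and the call is too close in 11; this pair was itself counted.

Looking ahead to the next pair of this class, the difference at B3LYP-D3(BJ)/def2-TZVP can be put equal to the one at B3LYP-D3(BJ)/def2-SVP, a rule that is off by 0.8 kcal/mol or less eight times out of ten; the ranking is kept in 146 of 157 ranked pairs; for a single reaction energy the median shift is 1.0 kcal/mol, two times the difference's 0.4 kcal/mol or more; agreement between the two settings is counted; the accuracy of either level is a separate matter.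

The rule, applied to this pair, misses by 0.5 kcal/mol, within the 0.8 kcal/mol allowed; at B3LYP-D3(BJ)/def2-SVP as at B3LYP-D3(BJ)/def2-TZVP, the lower reaction energy belongs to the 1,3-dioxolan-2-yl member.

How often such an estimate holds was counted on some computed cases of the class; for further cases it may hold less often.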